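`CO/[CH:3]=[CH:5]/[CH:8]=[CH2:9].N#C[C:6]#[CH:4]`

Which bonds have to be made and broken here, and between which of the labelled atoms: C9-C4, C3-C6, or others? You can read the answer off the reaction as drawn: `CO/[CH:3]=[CH:5]/[CH:8]=[CH2:9].N#C[C:6]#[CH:4]>>CO[C@H:3]1[CH:5]=[CH:8][CH2:9][CH:4]=[C:6]1C#N`.

As drawn, from left to right, this step is a Diels-Alder reaction with an alkyne as the dienophile.

What does each molecule bring? The diene is a chain of four carbons, C3, C5, C8 and C9, with double bonds between C3 and C5 and between C8 and C9, joined through the single bond C8-C5. C3 carries a methoxy group and one hydrogen, and the double bond at C3 is drawn E. C5 and C8 carry one hydrogen each, and C9 is a methylene end with two hydrogens. The dienophile is cyanoacetylene, with a triple bond between C4 and C6. C4 carries one hydrogen, and C6 carries the cyano group.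

Which ends meet? The methylene end C9 bonds to C4, the carbon with the hydrogen, so C9-C4 forms. C3, the carbon with the methoxy group, bonds to C6, the carbon with the cyano group, so C3-C6 forms.

And what is broken? No bond breaks outright. C4-C6 drops from a triple to a double bond, C5-C3 drops to a single bond, and C9-C8 drops to a single bond. C8-C5 rises to a double bond.

The product has a new six-membered carbon ring with two double bonds in it. C3 is now a stereocentre, drawn as one enantiomer, and it bears the methoxy group next to C6 with its cyano group.

The geometries come from B3LYP-D3(BJ)/def2-SVP; the barriers, electronic energies in the gas phase, count from the separated molecules. This step's barrier reads 9.2 kcal/mol at B3LYP-D3(BJ)/def2-SVP and 12.2 kcal/mol at B3LYP-D3(BJ)/def2-TZVP, a move by +3.0 kcal/mol. For that change the class's median is +2.5 kcal/mol over 78 steps computed alike; eight of ten lie between +1.6 kcal/mol and +3.1 kcal/mol; this step lies inside that span. A next step of this class computed alike: its barrier at B3LYP-D3(BJ)/def2-SVP plus the class's median, give or take 0.9 kcal/mol, is what to expect at B3LYP-D3(BJ)/def2-TZVP: it held in eight of ten or more of these steps. This step's own sum, 11.7 kcal/mol, misses its barrier at B3LYP-D3(BJ)/def2-TZVP by 0.5 kcal/mol: within the allowance.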